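What has to happen to the bonds in `CC[C:3]#[N+:2][CH2-:8].CCN(C)[C:7]#[N:9]>>CCN(C)[C:7]1=[N:9][CH2:8][N:2]=[C:3]1CC`?

As drawn, from left to right, this step is a 1,3-dipolar cycloaddition of a nitrile ylide to a cyano group.

Two bonds have to be made, C3-C7 and C8-N9, and none has to be broken. The nitrile ylide is a three-atom chain: C3 carries an ethyl group and a triple bond to N2, N2 bears the positive charge and is joined to C8, and C8 is a methylene end with the negative charge. The other molecule holds a cyano group whose carbon, C7, is bonded to an amine nitrogen with one ethyl and one methyl group on it, and whose nitrogen, N9, is the terminal atom. C7-N9 is drawn triple in the cyano group and double in the product. The carbon-nitrogen triple bond of the ylide is likewise drawn double in the product. The product holds a five-membered ring, running C3, C7, N9, C8, N2 and back to C3, with C8 between the two ring nitrogens. The drawn product carries no formal charge.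

The structures are the gas-phase ones throughout, and a solvent model is laid on them in single-point calculations; one level serves throughout, B3LYP-D3(BJ)/def2-SVP, and the energies are electronic; the zero of every barrier is the separated molecules. This step has a barrier of 5.6 kcal/mol in the gas phase and one of 8.5 kcal/mol in a conductor-like polarizable continuum model of acetonitrile; the shift with the change of medium is +2.9 kcal/mol. In the class as counted, 34 steps, the same change of medium shifts the barrier by +2.0 kcal/mol in the median, and by +0.4 kcal/mol to +3.8 kcal/mol in eight of ten; this step belongs to those counted and lies within that span. For a further step that belongs to this class, the barrier in the conductor-like model of acetonitrile is estimated as the one in the gas phase plus 2.0 kcal/mol, in most cases within 1.8 kcal/mol, the farthest that the span runs from its median; no error of a continuum model is in that margin, only the spread of the shift; more than half of the median shift is margin here (1.8 kcal/mol of 2.0 kcal/mol): the direction carries to a further step, the size much less so. On the present step 5.6 kcal/mol plus 2.0 kcal/mol comes out at 7.6 kcal/mol, beside 8.5 kcal/mol computed in the conductor-like model of acetonitrile, a distance of 0.9 kcal/mol, inside the margin; without the 2.0 kcal/mol of the rule the gap is 2.9 kcal/mol.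

How often such an estimate holds was counted on some computed cases of the class; for further cases it may hold less often.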